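I read the drawing and nothing else. The difluoromethyl member is `FC(F)[C:2]#[N+:4][S-:7].C[C:5](C)=[CH:6]c1ccoc1>>C[C:5]1(C)[S:7][N:4]=[C:2](C(F)F)[C@H:6]1c1ccoc1`. The hydrogen member has `[CH:2]#[N+:4][S-:7]` in place of `FC(F)[C:2]#[N+:4][S-:7]`, and the partner `CC(C)=Cc1ccoc1` stays as it is. One group differs, and it stands on C2: a difluoromethyl group in one member, a hydrogen in the other.

Now I place that group. C2 is a reacting atom, and C2-C6 forms there. The change therefore sits directly on an atom that takes a new bond. At the other end of the three-atom unit, S7-C5 forms. S7 is bound to N4, and N4 is bound to C2. Two bonds form. The drawn product holds a five-membered ring with sulfur and nitrogen in it.

I have three questions. How high is each barrier? What happens to the charge on the atom that carries the group? Does anything reach the sulfur end?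

I fix the convention now. Energies are given in electronic energy at ωB97M-V/def2-TZVP//B3LYP-D3(BJ)/def2-SVP in the gas phase, unless something else is named, and a barrier is counted from the separated molecules. The barrier comes next. In the calculation, from the hydrogen member to the difluoromethyl member the barrier in electronic energy above the separated molecules at ωB97M-V/def2-TZVP//B3LYP-D3(BJ)/def2-SVP in the gas phase goes down by 4.1 kcal/mol, from 11.5 kcal/mol to 7.4 kcal/mol.

Now I look at each transition state. By bond order is meant the Wiberg bond order in the IAO basis, by charge the IAO charge, at B3LYP-D3(BJ)/def2-SVP. For its position on the path, the transition state is early in both members.

I start with C2-C6, the bond on the changed atom. What charge does C2 carry? The computed charges say that the charge on C2 at the transition state of the difluoromethyl member, 0.07 e, is more positive than that at the transition state of the hydrogen member, -0.03 e.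

I move on to S7-C5 and ask the same thing at the sulfur end. Here the calculation has it that the charge on S7 at the transition state of the difluoromethyl member, 0.01 e, is more positive than that at the transition state of the hydrogen member, -0.02 e.

What about the other atoms and the bonds themselves? I ask how far the two new bonds have come, what sits on C6 and C5, and how evenly the bonds change. Side by side, the two members are about the same in the mean share of their change in bond order that the two forming bonds have made, the charge on C6, the charge on C5 and the synchronicity, all at the transition state.

I go on to the end of the step. The ring is closed, C6-C5 drops to a single bond, and C2-N4 drops from a triple to a double bond. How much energy does each member give at that point? Computed from end to end, the reaction energy in electronic energy between the separate, relaxed molecules of the two sides at ωB97M-V/def2-TZVP//B3LYP-D3(BJ)/def2-SVP in the gas phase for the hydrogen member, -51.5 kcal/mol, is higher than that for the difluoromethyl member, -59.7 kcal/mol.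

One more look at the two barriers, this time with the method that built the geometries. As computed, the barrier in electronic energy above the separated molecules at B3LYP-D3(BJ)/def2-SVP in the gas phase for the difluoromethyl member, 2.2 kcal/mol, is lower than that for the hydrogen member, 6.8 kcal/mol.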